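You start with the ring of atoms in which the bonds change, and you find it by reading the step as drawn: `C[N:6]=[N+:7]=[N-:8].COC(C[C:2]#[CH:4])OC>>COC(C[c:2]1[n:8][n:7][n:6](C)[cH:4]1)OC`.

The step drawn here, read from left to right, is a 1,3-dipolar cycloaddition of an azide to an alkyne.

What comes in from the left? One molecule is methyl azide, `C[N:6]=[N+:7]=[N-:8]`, a chain of three nitrogens, N6, N7 and N8, with a methyl group on N6. Both N6-N7 and N7-N8 are drawn double, with a formal plus charge on N7 and a formal minus charge on N8. The other molecule is `[CH:4]#[C:2]CC(OC)OC`, a terminal alkyne: C2 and C4 share the triple bond, C4 bears a hydrogen, and C2 bears a methylene group leading to a carbon with two methoxy groups.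

What stands on the right? You see one molecule, `COC(C[c:2]1[cH:4][n:6](C)[n:7][n:8]1)OC`, a triazole whose five ring atoms are N6, N7, N8, C2 and C4. Which bonds are new? There are two: N6-C4 forms, and N8-C2 forms. Which bonds are gone? None breaks outright. On the left C4-C2 is triple; on the right it is a ring bond of the triazole, and N6-N7 and N7-N8 are ring bonds too, with the formal charges on N7 and N8 absent.

Throughout this class two molecules become one; the geometries, the harmonic frequencies and the energies all come from one level, B3LYP-D3(BJ)/def2-SVP in the gas phase; a reaction energy here is the product side's energy less the reactant side's, taken between the separate, relaxed molecules of the two sides; free energies are for ideal gases at 298.15 K, each species at 1 atm. In electronic energy the reaction energy is -77.1 kcal/mol, in free energy -58.9 kcal/mol: this step's correction comes to +18.2 kcal/mol. By itself the entropy term is +14.4 kcal/mol: of two molecules' translation and rotation only one molecule's is left in the product; beside the entropy term stands +3.8 kcal/mol of zero-point energy and thermal enthalpy. Taking every class together, over 22,021 computed steps in which two molecules become one, none larger than 28 non-hydrogen atoms, the median of the corrections is +18.1 kcal/mol and four in five fall between +16.1 kcal/mol and +19.7 kcal/mol; without a class to go by, the estimate is the electronic reaction energy plus 18.1 kcal/mol, give or take 2.0 kcal/mol. That count is mostly of cycloadditions, though, and a whole class of any kind can lie outside its margin, often at about 15 kcal/mol. In this one class 427 steps are counted: median correction +18.3 kcal/mol, four fifths of them between +16.9 kcal/mol and +19.8 kcal/mol; this step's own correction lies inside that range. For a further step of the class: add 18.3 kcal/mol to its electronic reaction energy to obtain the one in free energy; margin 1.5 kcal/mol, that range's farthest reach from its median; the two margins come from how far the corrections scatter; the error of the level itself is in neither. Worked on this step, the rule by the count of molecules gives -59.0 kcal/mol; computed: -58.9 kcal/mol; 0.1 kcal/mol apart, inside the count's margin of 2.0 kcal/mol. By the class's rule the estimate is -77.1 kcal/mol plus 18.3 kcal/mol, or -58.8 kcal/mol: a gap of 0.1 kcal/mol to the computed -58.9 kcal/mol, inside that rule's margin of 1.5 kcal/mol; here the two rules come equally near.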